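A trimethylsilyl group and a furan ring sit on the carbonyl carbon of the reactant: `C[Si:4](C)(C)[C:3](c1ccoc1)=[O:9]>>C[Si:4](C)(C)[O:9][C:3]c1ccoc1`. The step drawn here, read from left to right, is a 1,2-shift of silicon from carbon to oxygen in an acylsilane. The reactant is a neutral molecule with no formal charge on any atom. C3 is the carbonyl carbon and has three neighbours: O9, Si4 and one carbon of the furan ring. O9 is a terminal oxygen, bonded to C3 alone through a double bond. Si4 carries three methyl groups, and C3 is its fourth neighbour. The furan ring is five-membered, with four carbons and one oxygen. The ring carbon joined to C3 has no bond to the ring oxygen; one ring carbon stands between the two. The other three ring carbons each bear one hydrogen, and neither C3 nor O9 bears any hydrogen. Three bonds change, and all three lie among the atoms Si4, C3 and O9. Si4-O9 forms. Si4-C3 breaks. C3-O9 drops to a single bond. The methyl groups stay on silicon and the furan ring stays on C3, and none of their bonds is among those that change. One molecule enters and one leaves, with the same atoms on both sides, so reactant and product are isomers. The product is the siloxycarbene `C[Si:4](C)(C)[O:9][C:3]c1ccoc1`: the new link is the silicon-oxygen bond, Si4 now bears O9 and the three methyl groups, O9 bears Si4 and C3, and C3 is a divalent carbon, drawn with two neighbours, O9 and the furan ring carbon. Electronic energies in the gas phase, barriers from the reactant at its lowest located minimum; both levels on geometries from B3LYP-D3(BJ)/def2-SVP. This step's barrier is 36.2 kcal/mol at B3LYP-D3(BJ)/def2-SVP and 33.2 kcal/mol at B3LYP-D3(BJ)/def2-TZVP: it moves by -3.0 kcal/mol. The class's own record, 41 steps computed alike: a median move of -3.6 kcal/mol, eight of ten from -3.9 kcal/mol to -3.2 kcal/mol: this step lies over the upper end of that span. What to allow for on a next step of this class computed alike: 0.4 kcal/mol around the barrier at B3LYP-D3(BJ)/def2-SVP with the class's median added, as in eight of ten or more of these steps. On this step itself 36.2 kcal/mol with the median added gives 32.6 kcal/mol, 0.6 kcal/mol from the 33.2 kcal/mol at B3LYP-D3(BJ)/def2-TZVP: outside that allowance; with nothing added the two barriers lie 3.0 kcal/mol apart; this step is one of the 41 steps counted.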